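`O[C:1](O)=[O:3].CC(C)[CH2:9]C`

The bonds C1-C9, O3-H9 and C9-H9 are the ones to make and break in `O[C:1](O)=[O:3].CC(C)[CH2:9]C>>CC(C)[CH:9](C)[C:1](O)(O)[OH:3]`. By its class are meant the steps of two public data sets, computed anew, that share its pattern of bonds formed, broken and changed in order between the same elements.

What are the two molecules? One is carbonic acid, `[O:3]=[C:1](O)O`. Its central carbon, C1, bears no hydrogen: it has a double bond to O3 and a single bond to each of two hydroxyl groups. The other is isopentane, `CCC(C)C`, a saturated hydrocarbon of five carbons, with no ring and no oxygen.

Which atoms of the hydrocarbon take part? The reacting carbon is C9, the methylene carbon of the chain. As drawn, C9 bears a methyl group, an isopropyl group and two hydrogens, and one of these hydrogens is H9. The tertiary carbon of the isopropyl group stands next to C9 and keeps its own hydrogen.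

What changes at these atoms? C9-H9 breaks, and H9 ends up on O3, where O3-H9 forms. C1-C9 forms in the same step, so the carbon of the acid and the carbon of the hydrocarbon become joined. C1-O3 drops to a single bond. The two hydroxyl groups on C1 stay as they are drawn.

What shape do the reacting atoms take on the way? At the saddle point, C1, O3, H9 and C9 form a ring of four atoms.

What is new in the product, `CC(C)[CH:9](C)[C:1](O)(O)[OH:3]`? C1 now bears three hydroxyl groups, one of them made of O3 and H9, and C9 bears C1 where H9 stood, beside its methyl group, its isopropyl group and one hydrogen.

On geometries from B3LYP-D3(BJ)/def2-SVP throughout: electronic energies in the gas phase, with barriers from the separated molecules.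

From M06-2X/def2-TZVP to ωB97M-V/def2-TZVP this step's barrier goes from 83.7 kcal/mol to 84.4 kcal/mol: by +0.7 kcal/mol. That move has a median of +0.6 kcal/mol in its class (89 steps computed alike) and runs from -0.9 kcal/mol to +1.2 kcal/mol in eight of ten: this step lies inside that span. In eight of ten or more of these steps the class's median, added to the barrier at M06-2X/def2-TZVP, gave the barrier at ωB97M-V/def2-TZVP to within 1.5 kcal/mol: on a next step of the class computed alike allow for that much. This step's own sum, 84.3 kcal/mol, misses its barrier at ωB97M-V/def2-TZVP by 0.1 kcal/mol: within the allowance; taken as it is, the barrier at M06-2X/def2-TZVP misses that at ωB97M-V/def2-TZVP by 0.7 kcal/mol; this step is itself among the 89 steps counted.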